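In `C[C:6]1=[CH:9][C@@H:4]([Si:5](C)(C)C)[CH:2]=[CH:7]1`, a trimethylsilyl group and a methyl group are attached to a five-membered carbon ring that carries two double bonds. The silicon atom Si5 stands on C4, a ring carbon that also bears a hydrogen. The two ring neighbours of C4 are both doubly bonded carbons: C2 is joined to C7 by a double bond, and C9 is joined to C6 by a double bond. The methyl group stands on C6, which lies between C9 and C7. The step carries the silyl group from C4 to the neighbouring C2: `C[C:6]1=[CH:9][C@@H:4]([Si:5](C)(C)C)[CH:2]=[CH:7]1>>C[C:6]1=[CH:7][C@H:2]([Si:5](C)(C)C)[CH:4]=[CH:9]1`. Si5-C2 forms and Si5-C4 breaks. C4-C9 and C7-C6 each rise to a double bond, while C2-C7 and C6-C9 each drop to a single bond. The product `CC1=C[C@H]([Si](C)(C)C)C=C1` has the same connectivity as the reactant and is drawn as its mirror image.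

How high is the saddle point between these two structures, from which minimum is its height counted, and what becomes of the number when the same geometries are taken to other levels? Energies are given in electronic energy at ωB97M-V/def2-TZVP//B3LYP-D3(BJ)/def2-SVP in the gas phase, unless something else is named, and a barrier is counted from the reactant at its lowest located minimum. Counted this way, the silyl migration has a 14.5 kcal/mol barrier in electronic energy above the reactant at its lowest located minimum at ωB97M-V/def2-TZVP//B3LYP-D3(BJ)/def2-SVP in the gas phase. The minimum at the reactant end of the path is a starting point of its own, and the same saddle point carries a 14.5 kcal/mol barrier in electronic energy above the minimum at the reactant end of the path at ωB97M-V/def2-TZVP//B3LYP-D3(BJ)/def2-SVP in the gas phase.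

Now the level of theory, with the geometries held fixed. Across the levels, the barrier in electronic energy above the reactant at its lowest located minimum in the gas phase, always with the saddle point and the minima on both sides as optimised at B3LYP-D3(BJ)/def2-SVP, comes to 15.7 kcal/mol at B3LYP-D3(BJ)/def2-SVP, 16.1 kcal/mol at B3LYP-D3(BJ)/def2-TZVP, 13.6 kcal/mol at PBE0-D3(BJ)/def2-SVP, 16.0 kcal/mol at ωB97X-D/def2-SVP and 14.5 kcal/mol at ωB97M-V/def2-TZVP. Each single-point level can then be set beside the level of the geometries. For the larger basis, going from B3LYP-D3(BJ)/def2-SVP to B3LYP-D3(BJ)/def2-TZVP//B3LYP-D3(BJ)/def2-SVP, in electronic energy in the gas phase, moves the barrier, counted from the reactant at its lowest located minimum, by 0.3 kcal/mol, which counts as about the same. For the range-separated functional, going from B3LYP-D3(BJ)/def2-SVP to ωB97X-D/def2-SVP//B3LYP-D3(BJ)/def2-SVP, in electronic energy in the gas phase, moves the barrier, counted from the reactant at its lowest located minimum, by 0.2 kcal/mol, which counts as about the same. For the remaining functional, going from B3LYP-D3(BJ)/def2-SVP to PBE0-D3(BJ)/def2-SVP//B3LYP-D3(BJ)/def2-SVP, in electronic energy in the gas phase, lowers the barrier, counted from the reactant at its lowest located minimum, by 2.1 kcal/mol.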